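`C[S@:9](=[O:1])[C:2](C)(C)[CH2:8]CCC#N`

H8-O1, H8-C8 and C2-S9 are the bonds to settle in `C[S@:9](=[O:1])[C:2](C)(C)[CH2:8]CCC#N>>C[S:9][OH:1].C[C:2](C)=[CH:8]CCC#N`.

As drawn, from left to right, this step is a sulfoxide syn elimination.

What goes in? One molecule, a sulfoxide. S9 carries a methyl group, C2 and, by a double bond, O1, and it is drawn as a stereocentre. C2 bears two methyl groups besides S9 and C8. C8 is a methylene carbon with H8 as one of its two hydrogens, and from it runs a chain of two further methylene groups that ends in a cyano group.

What comes out? Two molecules. One is a sulfenic acid: S9 has two partners, a methyl group and O1, and O1 is a hydroxyl oxygen with the former H8 on it. The other is an alkene that ends in the cyano group: C2 bears two methyl groups, and C8 bears one hydrogen and the chain.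

Which bonds change, atom by atom? H8 passes from C8 to O1: H8-O1 is new and H8-C8 is gone. C2-S9 breaks, and the sulfur fragment parts from the carbon chain. C8-C2 rises to a double bond. The link between sulfur and oxygen is drawn double on the left and single on the right.

The two levels differ in how the energy is computed, not in the structures: the geometries are those of B3LYP-D3(BJ)/def2-SVP; a reaction energy is the difference between the separate, relaxed molecules of the two sides; electronic energies in the gas phase are used throughout.

From B3LYP-D3(BJ)/def2-SVP to B3LYP-D3(BJ)/def2-TZVP this step's reaction energy goes from 11.1 kcal/mol to 15.3 kcal/mol; the shift is +4.2 kcal/mol.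

In this class, with 121 steps counted, the same change of level shifts the reaction energy by +4.7 kcal/mol in the median, by +2.9 kcal/mol to +6.1 kcal/mol in eight of ten; this step is among those counted and lies inside that span.

Given a further step of the class, add 4.7 kcal/mol to its reaction energy at B3LYP-D3(BJ)/def2-SVP to estimate the one at B3LYP-D3(BJ)/def2-TZVP, usually to within 1.8 kcal/mol, that span's farthest reach from its median; it is the shift's spread that the margin measures: how near either level comes to the true value is another matter.

For this step the rule yields 11.1 kcal/mol plus 4.7 kcal/mol, that is 15.8 kcal/mol; the calculation at B3LYP-D3(BJ)/def2-TZVP has 15.3 kcal/mol, 0.5 kcal/mol away, inside the margin; if the 4.7 kcal/mol is left out, the gap comes to 4.2 kcal/mol.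

How often such an estimate holds was counted on some computed cases of the class; for further cases it may hold less often.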